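On seeing `C[CH:5]([OH:4])[C:1](N)(O)[O:3]O` and `C[CH:5]([O:3]O)[C:1](N)(O)[OH:4]` side by side, the forecaster thought of a swap of two oxygen substituents across the bond that joins C1 and C5. The hydroperoxy oxygen O3 leaves C1 for C5. The hydroxyl oxygen O4 leaves C5 for C1. In the drawn structures C1 carries an amino group and a hydroxyl group on both sides of the arrow, and C5 keeps its methyl group. The reacting atoms C1, O3, C5 and O4 make up a ring of four atoms at the transition state.

Where on the path would the transition state lie? The forecaster reasoned that reactant and product should be isomers of like stability, that the bond count would be unchanged, and that the transition state should therefore be central.

How high would the barrier be? The forecaster argued that two carbon-oxygen bonds would have to be partly given up while their replacements would be only partly made. It reasoned that the amino and hydroxyl groups on C1 could help little, because it expected no clean ion pair to develop. The forecaster assumed that the absence of a solvent would leave any separation of charge unaided. A very costly step was expected.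

Where would O4 stand at the transition state? The forecaster pictured it midway between the two carbons, and it expected both of its partial bonds to be stretched alike.

Now the optimised structures, beginning with the oxygen that the forecaster placed. In the reactant the hydroxyl oxygen is bound with C5-O4 at 1.42 Å at the reactant end of the path. The saddle point has C5-O4 at 1.83 Å at the transition state. On this breaking bond, the forecast of 1.95 Å for C5-O4 was 0.12 Å too long, which counts as a hit.

The other contact of O4 is the bond that forms. It stands with C1-O4 at 2.02 Å, on the way to C1-O4 at 1.40 Å at the product end of the path. The blind forecast of 1.95 Å for C1-O4 at the transition state was 0.07 Å too short, which counts as a hit.

What of the hydroperoxy oxygen? Here C1-O3 at the transition state, 2.41 Å, is longer than C5-O3, 2.01 Å.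

How far has each bond come? A convention is needed: by bond order is meant the Wiberg bond order in the IAO basis, by charge the IAO charge, at B3LYP-D3(BJ)/def2-SVP. For the departing hydroperoxy oxygen, C1-O3 has covered 96% of the way to its product bond order at the transition state, and for the departing hydroxyl oxygen, C5-O4 has covered 52% of the way to its product bond order. Of the two new bonds, C5-O3 has covered 35% of the way to its product bond order, and C1-O4 has covered 24% of the way to its product bond order. Over the whole ring, on average the four forming and breaking bonds stand at 52% of their change in bond order. As to the place of the saddle point on the path, the blind forecast that the transition state would be central holds: this is a central transition state.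

What remains is the height of the climb. For that, energies are given in electronic energy at ωB97M-V/def2-TZVP//B3LYP-D3(BJ)/def2-SVP in the gas phase, unless something else is named, and a barrier is counted from the minimum at the reactant end of the path. The exchange of the two oxygens has a barrier in electronic energy above the minimum at the reactant end of the path at ωB97M-V/def2-TZVP//B3LYP-D3(BJ)/def2-SVP in the gas phase that comes to 73.0 kcal/mol. Set against this number, the blind forecast of 62.0 kcal/mol for the barrier in electronic energy above the minimum at the reactant end of the path at ωB97M-V/def2-TZVP//B3LYP-D3(BJ)/def2-SVP in the gas phase was 11.0 kcal/mol too low.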